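`C/[N:7]=[CH:4]/[C:6](Br)=[CH:2]\[O:8][C:1](C)=O>>C[N:7](/[CH:4]=[C:6](/Br)[CH:2]=[O:8])[C:1](C)=O`

`C/[N:7]=[CH:4]/[C:6]([N+](=O)[O-])=[CH:2]\[O:8][C:1](C)=O>>C[N:7](/[CH:4]=[C:6](/[N+](=O)[O-])[CH:2]=[O:8])[C:1](C)=O`

The pair shown is made of two reactions of a single class: each time, from left to right as drawn, a 1,5-shift of an acyl group from oxygen to nitrogen.

Both reactions start from one molecule and end in one molecule, and both run along the same open chain of five atoms: N7, C4, C6, C2 and O8, with a methyl group on N7 and an acetyl group whose carbonyl carbon is C1. On the left-hand side, in the bromo member and the nitro member alike, an imine is joined through C4 to an enol ester, with C1 on O8. On the right-hand side stands an enamide that carries an aldehyde: C1 is now on N7, and O8 is the aldehyde oxygen on C2. N7-C1 is a new bond, and O8-C1 is lost. C4-C6 and C2-O8 rise to double bonds, and N7-C4 and C6-C2 drop to single bonds.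

The one change from member to member is the group on C6: a bromine atom in the bromo member, a nitro group, attached through its nitrogen, in the nitro member. It stands on C6 on both sides of the arrow. C6 is an end of both C4-C6 and C6-C2, so the group sits on an atom whose bonds change. C4 stands between C6 and N7, and C2 between C6 and O8, and C1 lies further off.

One definition serves both members: right-hand side less left-hand side, taken between the reactant and the product, each at its lowest located minimum; the structures of reactants and products were optimised once, at B3LYP-D3(BJ)/def2-SVP, and their harmonic frequencies come from that level too; reaction energies are ranked with their signs, the more negative being the lower, and not ranked at 1.0 kcal/mol or less apart; only the kind of energy changes; level and medium stay B3LYP-D3(BJ)/def2-SVP and the gas phase; the conditions behind a free energy are an ideal gas at 1 atm for each molecule, and 298.15 K.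

The bromo member has a reaction energy of -9.1 kcal/mol in electronic energy, the nitro member one of -14.1 kcal/mol, so that the nitro member lies 5.0 kcal/mol lower.

In free energy the bromo member shows a reaction energy of -7.3 kcal/mol, the nitro member one of -13.1 kcal/mol; the two differ by 5.8 kcal/mol, with the nitro member the lower.

The difference, the nitro member's reaction energy less the bromo member's, is itself a reaction energy: that of a formal exchange, the nitro member's reaction run forwards and the bromo member's run backwards.

As the kind of energy changes, the bromo member's reaction energy shifts by +1.8 kcal/mol, the nitro member's by +1.0 kcal/mol; the difference was -5.0 kcal/mol and becomes -5.8 kcal/mol: a change of 0.8 kcal/mol.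

Within the class (169 counted pairs from 148 reactions), one reaction energy shifts by 1.5 kcal/mol and a pair's difference by 0.6 kcal/mol (median sizes); in eight pairs out of ten the difference changes by 1.1 kcal/mol at most; of 108 pairs with a lower member in electronic energy, that member is still the lower in free energy in 98, the other one in none, and the call is too close in 10; this pair was itself counted for the class.

Given a further pair from this class, estimate the difference in free energy by the one in electronic energy; eight times out of ten the two lie within 1.1 kcal/mol; the ranking is kept in 98 of 108 ranked pairs; single reaction energies are shifted at least twice as much, 1.5 kcal/mol against 0.6 kcal/mol in the median; the 1.1 kcal/mol reflects how the differences scatter, not how accurate the harmonic treatment is.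

This pair: a change of 0.8 kcal/mol in the difference, within the 1.1 kcal/mol that covers eight pairs in ten; and the nitro member keeps the lower reaction energy from electronic energy to free energy.

How often such an estimate holds was counted on some computed cases of the class; for further cases it may hold less often.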